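In `C[CH:1](N[CH:3]=[O:9])[N:6]=O` the carbon C1 carries a methyl group, a hydrogen, the nitroso nitrogen N6 and the amide nitrogen. That amide nitrogen is the only atom between C1 and the formyl carbon C3, and C3 is doubly bonded to the oxygen O9. In the product `C[CH:1]1N[CH:3]1[O:9][N:6]=O` the atoms C1, C3 and the former amide nitrogen make up a three-membered ring, and O9 now links C3 to the nitroso group. Reading one structure against the other gives the list of changes. C1-N6 breaks. C1-C3 forms and closes the small ring. N6-O9 forms. C3-O9 drops to a single bond. At the transition state the reacting atoms C1, C3, O9 and N6 form a ring of four atoms.

What would one expect from the structures alone? The forecaster reasoned that the bond from C1 to the nitroso group is the weakest link of the molecule. It reasoned that the lone pair of the neighbouring amide nitrogen could relieve the electron deficiency that develops on C1 as this bond stretches. The path should therefore open with the stretching of C1-N6, and the forecaster pictured C1-C3 as changing only afterwards. The forecaster thought that the two new bonds would be made in a second phase, so that the path would run in two stages. The product was expected to lie well above the reactant, since it gives up the carbonyl group and the amide conjugation for a small ring and a weak nitrogen-oxygen bond. A transition state that comes late on the path should go with such a product. The forecaster argued that a bond cleaved with scant compensation should cost a high barrier.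

Two conventions are needed for what comes next: energies are given in electronic energy at B3LYP-D3(BJ)/def2-SVP in the gas phase, unless something else is named, and a barrier is counted from the minimum at the reactant end of the path; charges are IAO charges and bond orders are Wiberg bond orders in the IAO basis.

The place to look near the reactant end is the contact between C1 and the nitroso nitrogen, set against the two contacts that are to become bonds: at 25% of the stretch of the path in which the bonds change the electronic energy at B3LYP-D3(BJ)/def2-SVP in the gas phase is 51.2 kcal/mol above the minimum at the reactant end of the path, with C1-C3 at 2.27 Å (bond order 0.03), N6-O9 at 2.40 Å (0.04), C1-N6 at 2.10 Å (0.65). The next thing to look at is the saddle point itself, with the same three distances across the ring of four atoms. There, at 54% of that stretch the energy is 73.6 kcal/mol, with C1-C3 at 1.78 Å (bond order 0.49), N6-O9 at 2.03 Å (0.35), C1-N6 at 2.38 Å (0.28). For the three bonds at this geometry, at the transition state, C1-C3 is less advanced than C1-N6, and at the transition state, N6-O9 is less advanced than C1-N6. As to where each bond passes its midpoint, C1-N6 is half changed at 42% of the stretch of the path in which the bonds change, C1-C3 is half changed at 53% of that stretch, and N6-O9 is half changed at 63% of that stretch. The sequence of cleavage and ring closure: the blind forecast that C1-N6 would change before C1-C3 along the path has the numbers leaning in its favour: they put C1-N6 ahead, though not by enough on every measure for a firm call. On the course of the path as a whole, the forecast that the path would run in two stages holds: the path runs in two stages through a single transition state, with no minimum between them. The forecast that the transition state would be late does not hold: judged by how far the bond changes have come, the transition state is central.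

What remains is the height of the climb. The path's own top corresponds to a 73.6 kcal/mol barrier in electronic energy above the minimum at the reactant end of the path at B3LYP-D3(BJ)/def2-SVP in the gas phase. Single-point energies on the same geometries lead to a 78.7 kcal/mol barrier in electronic energy above the minimum at the reactant end of the path at ωB97M-V/def2-TZVP//B3LYP-D3(BJ)/def2-SVP in the gas phase. For the height, the blind forecast of 50.0 kcal/mol for the barrier in electronic energy above the minimum at the reactant end of the path at B3LYP-D3(BJ)/def2-SVP in the gas phase came out 23.6 kcal/mol too low.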